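The reaction as drawn, `C[Si](C)(C)C[C@H:7]1[CH:1]=[C:3](C)[O:9]1>>C[Si](C)(C)C/[CH:7]=[CH:1]/[C:3](C)=[O:9]`, starts from a four-membered ring built from C7, C1, C3 and O9. C7 is the saturated ring carbon and a stereocentre: it carries one hydrogen and a trimethylsilylmethyl group. The methylene of that group is bonded directly to C7, and the silicon atom stands on this methylene with its three methyl groups, so silicon itself lies outside the ring. C1 carries one hydrogen and is joined to C3 by the ring's double bond. C3 carries a methyl group and is bonded to O9. O9 bridges C3 and C7, so the ring oxygen links one carbon of the double bond to the saturated carbon.

The product `C[C:3](=[O:9])/[CH:1]=[CH:7]/C[Si](C)(C)C` has no ring. It is an open chain of the same four atoms, with the trimethylsilylmethyl group and the hydrogen of C7 in place, the hydrogen of C1 in place and the methyl group of C3 in place. No group migrates, and no atom is gained or lost: the step is the isomerisation of one molecule.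

Reading across the arrow, O9-C7 breaks and the ring opens. O9-C3 rises to a double bond, and O9 becomes the oxygen of a methyl ketone. C1-C7 rises to a double bond, drawn trans, and C3-C1 drops to a single bond. The carbon-carbon double bond of the ring has thus shifted along the chain, and a single bond now separates it from the new carbon-oxygen double bond. The question for the calculation is the height of the saddle point between these two structures.

Each number in a solvent rests on single points at the gas-phase geometries, in electronic energy at B3LYP-D3(BJ)/def2-SVP, and is set against the gas phase; the barrier is counted from the minimum at the reactant end of the path; up to 0.5 kcal/mol counts as about the same. The ring opening comes out with a barrier of 16.0 kcal/mol in the gas phase. For acetonitrile, the conductor-like model lowers the barrier by 1.3 kcal/mol; SMD lowers it by 0.8 kcal/mol. For toluene, the conductor-like model lowers the barrier by 0.7 kcal/mol; SMD lowers it by 0.2 kcal/mol: the second counts as about the same as in the gas phase. Acetonitrile leaves the barrier 0.6 kcal/mol below where toluene leaves it, both in the conductor-like model. The charges are IAO charges. The labelled atoms are the four ring atoms of the reactant as drawn, C7, C1, C3 and O9, and the bonds that change at them are O9-C7, O9-C3, C1-C7 and C3-C1. The labelled atoms bear 0.18 e more charge, whatever its sign, at the transition state than at the reactant end of the path. Of every 100 steps computed alike whose labelled atoms bear over 0.10 e more charge, signs aside, at the transition state, acetonitrile in the conductor-like model lowers the barrier in 64, leaves it about the same in 20 and raises it in 16: this step is one of the 64 with the lower barrier; in SMD acetonitrile lowers this step's barrier.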